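The bonds at stake in `O=[C:4]1[CH:1]=[C:6](c2ccccc2)[C@H:2]1c1ccncc1>>O=[C:4]=[CH:1]/[C:6](c1ccccc1)=[CH:2]/c1ccncc1` are C4-C2, C4-C1, C6-C2 and C1-C6. As drawn, from left to right, this step is an electrocyclic ring opening of a cyclobutenone to a vinylketene. The reactant holds a four-membered ring of carbon atoms, closed by C4, C1, C6 and C2. C4 is the carbonyl carbon: it carries the oxygen outside the ring and is joined within the ring to C1 and C2. C1 bears one hydrogen and is tied to C6 by the carbon-carbon double bond of the ring. C6 bears an unsubstituted phenyl ring and has no hydrogen. C2 is the saturated ring atom; it bears one hydrogen and a pyridine ring, attached through the carbon opposite the pyridine nitrogen, and it is drawn as a stereocentre. The two aromatic rings therefore sit on adjacent ring atoms, C6 and C2. One bond is broken in this step: C4-C2 breaks. No bond forms between atoms that were unconnected. The other three changes are changes of order: C4-C1 rises to a double bond, C6-C2 rises to a double bond, and C1-C6 drops to a single bond. The product is an open chain in which C4 carries two double bonds, one to oxygen and one to C1. The new C6-C2 double bond replaces the stereocentre at C2 and is drawn with a defined geometry, with C1 and the pyridine ring on opposite sides. Both barriers are electronic energies in the gas phase, counted from the minimum at the reactant end of the path, on geometries from B3LYP-D3(BJ)/def2-SVP. The barrier of this step: 19.8 kcal/mol at B3LYP-D3(BJ)/def2-SVP; 18.4 kcal/mol at B3LYP-D3(BJ)/def2-TZVP; the move, -1.4 kcal/mol. Over 95 steps of the class, computed alike, that change has a median of -1.4 kcal/mol; its middle eight tenths run from -1.9 kcal/mol to -1.1 kcal/mol: this step lies inside that span. For a next step of this class computed alike: add the class's median to the barrier at B3LYP-D3(BJ)/def2-SVP and allow for 0.5 kcal/mol: in eight of ten or more of these steps the sum lay that near the barrier at B3LYP-D3(BJ)/def2-TZVP. For this step the sum is 18.4 kcal/mol and the barrier at B3LYP-D3(BJ)/def2-TZVP 18.4 kcal/mol: 0.0 kcal/mol apart, within the allowance; with nothing added the two barriers lie 1.4 kcal/mol apart; this step is one of the 95 steps counted.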